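The bonds to read off `CN(C)C(=O)[C:3]1=[CH:7][CH2:4][O:5][C:6](=O)[CH2:1]1>>CN(C)C(=O)[C:3]([CH:7]=[CH2:4])=[CH2:1].O=[C:6]=[O:5]` are C1-C6 and C4-O5: both have to break. The step drawn here, read from left to right, is a retro-hetero-Diels-Alder loss of carbon dioxide from a 3,6-dihydro-2-pyranone to a diene. The reactant is a six-membered ring of five carbons and one oxygen, running C3, C7, C4, O5, C6, C1 and back to C3. C6 is the carbonyl carbon of a cyclic ester: it carries a doubly bonded oxygen and is singly bonded to O5. C1 and C4 are methylene carbons. C3 and C7 share the ring's double bond; C7 carries one hydrogen and C3 carries the dimethylamide group. No bond has to form between atoms that start apart. C6 leaves the ring with both its oxygens as carbon dioxide, and O5-C6 rises to a double bond. On the remaining four-carbon chain, C1-C3 rises to a double bond, C7-C4 rises to a double bond, and C3-C7 drops to a single bond. In the diene, C1 and C4 are the two ends, and C3, with the dimethylamide group, is an inner carbon next to C1. Every structure stays as optimised in the gas phase; a solvent model changes the energy alone; all barriers rest on electronic energies from B3LYP-D3(BJ)/def2-SVP; barriers are heights above the reactant at its lowest located minimum. This step's barrier stands at 37.5 kcal/mol in a conductor-like polarizable continuum model of acetonitrile and at 37.7 kcal/mol in the SMD (solvation model based on density) continuum model of acetonitrile: the change of model shifts the barrier by +0.2 kcal/mol. Looking at all 493 counted steps of this class, the barrier shifts by a median of +0.7 kcal/mol, in eight of ten steps by +0.3 kcal/mol to +1.1 kcal/mol; this step, itself counted, lies below that span. As for a further step of this class, to get the barrier in the SMD model of acetonitrile, add 0.7 kcal/mol to the one in the conductor-like model of acetonitrile, the margin being 0.4 kcal/mol, the span's greatest distance from the median; that margin is on the change of model alone; more than half of the median shift is margin here (0.4 kcal/mol of 0.7 kcal/mol): the direction carries to a further step, the size much less so. On the present step 37.5 kcal/mol plus 0.7 kcal/mol comes out at 38.2 kcal/mol, while the SMD model of acetonitrile gives 37.7 kcal/mol; the two lie 0.5 kcal/mol apart, outside the margin; without the 0.7 kcal/mol of the rule the gap is 0.2 kcal/mol, the smaller of the two: here the 0.7 kcal/mol takes the estimate further off.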